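`S(c1ccc(c2ccccc12)O)c1c[c:3]c(cc1)OC[CH:5]=[CH2:6]`

Take C5-C3 and C6-C5, the two bonds at stake in this step: `S(c1ccc(c2ccccc12)O)c1c[c:3]c(cc1)OC[CH:5]=[CH2:6]>>O1c2[c:3](cc(cc2)Sc2ccc(c3c2cccc3)O)[C@H:5]([CH2:6])C1`. What has to happen to them? C5-C3 forms, and the drawing shows no bond that breaks. C6-C5 drops to a single bond. In kind, the step is a five-membered ring closure by an aryl radical on an allyl group.

Now, what sits on these atoms? C3 is a ring carbon with no hydrogen drawn on it, and its neighbour in that ring carries the ether oxygen. From that oxygen a methylene group leads to C5, which bears one hydrogen, and C6 is the terminal methylene end. The same ring carries a sulfur atom, which links to a naphthalene ring with a hydroxy group, and none of these atoms is among the reacting ones. In the product, the oxygen and the methylene group belong to the new ring, and C6 hangs on C5 outside it.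

So how close are C3 and C5 at the saddle point? The optimised structure shows C5-C3 measuring 2.31 Å at the transition state, set beside C5-C3 at 1.52 Å at the product end of the path. And C6-C5, how long is it across the three structures? The computation yields a C6-C5 distance of 1.32 Å at the reactant end of the path, a C6-C5 distance of 1.34 Å at the saddle point and a C6-C5 distance of 1.48 Å at the product end.

How high, then, is the barrier? Behind both energies and geometries stands OrbMol v2, which is a neural network potential. For the energies, gas-phase free energy (Grimme's treatment of low modes, 1 atm and 298 K) is meant, counted from the starting minimum. In the calculation this step has a barrier of 2.9 kcal/mol. And where does the step finish? The computed balance is a -33.2 kcal/mol reaction energy from the first minimum to the last. A single starting conformer stands behind the barrier. The potential was fitted to ωB97M-V in def2-TZVPD.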